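`[H]/N=[C:2]([C:7](=O)O)\[CH:1]=[CH:3]/C`

Trust the drawing before anything else. C7 is the carbon of a carboxyl group and sits on C2, which also carries the imine nitrogen and C1. C1 is joined by a double bond to C3, and C3 bears a methyl group. The reaction as drawn is `[H]/N=[C:2]([C:7](=O)O)\[CH:1]=[CH:3]/C>>C[CH:3]([C:7](=O)O)[CH:1]=[C:2]=N`. The carboxyl group leaves C2 and ends on C3: C7-C3 forms, C7-C2 breaks, C2-C1 rises to a double bond and C1-C3 drops to a single bond. The reacting atoms form a ring of four atoms at the transition state.

What might one look for in such a shift? From these structures one would expect it to be costly. The forecaster reasoned that C7 would have to reach across the pi system while its old bond was already weakened. It expected the carboxyl and imine groups to temper that cost a little. The forecaster assumed that the product would be less stable than the reactant, and that an uphill step would push the transition state toward the product side. The forecaster expected C7-C2 to be largely stretched before C7-C3 had much formed. It reasoned that the electron-poor C2 would release C7 more readily than the methyl-bearing C3 would accept it. The forecaster concluded that the transition state would lie late and that the process would run as one continuous stage.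

Now to the calculation, whose terms come first: energies are given in electronic energy at B3LYP-D3(BJ)/def2-SVP in the gas phase, unless something else is named, and a barrier is counted from the minimum at the reactant end of the path. For the bonds, bond orders are Wiberg bond orders in the IAO basis.

How long are C7-C3 and C7-C2 to begin with? 3% into the stretch of the path in which the bonds change, the electronic energy at B3LYP-D3(BJ)/def2-SVP in the gas phase stands at 43.0 kcal/mol above the minimum at the reactant end of the path; C7-C3 is 2.39 Å long (bond order 0.04), C7-C2 is 1.63 Å long (0.86).

Where does the transition state lie? The transition state lies at 45% of the stretch of the path in which the bonds change. The blind forecast that the transition state would be late does not hold: judged by how far the bond changes have come at the transition state, 46% on average (under 40% early, over 60% late), the transition state is central; the per cent of the stretch says where it lies on the way, which is another measure.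

How high is the barrier? The calculation gives a barrier of 90.0 kcal/mol in electronic energy above the minimum at the reactant end of the path at ωB97M-V/def2-TZVP//B3LYP-D3(BJ)/def2-SVP in the gas phase. On the path itself stands a barrier of 86.5 kcal/mol in electronic energy above the minimum at the reactant end of the path at B3LYP-D3(BJ)/def2-SVP in the gas phase. The blind forecast of 47.0 kcal/mol for the barrier in electronic energy above the minimum at the reactant end of the path at B3LYP-D3(BJ)/def2-SVP in the gas phase came out 39.5 kcal/mol too low.

Do C7-C2 and C7-C3 move one after the other? C7-C2 reaches half of its change at 46% of the stretch of the path in which the bonds change, and C7-C3 reaches half of its change at 50% of that stretch. The blind forecast that C7-C2 would change before C7-C3 along the path stays open: the calculation does not settle it. As for the form of the change along the path, the forecast that the path would run in one stage holds: along the path the bonds change in one stage.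

And further along, how do C7-C3 and C7-C2 stand? 74% into the stretch of the path in which the bonds change, the electronic energy at B3LYP-D3(BJ)/def2-SVP in the gas phase stands at 59.4 kcal/mol above the minimum at the reactant end of the path; C7-C3 is 1.88 Å long (bond order 0.75), C7-C2 is 2.14 Å long (0.12). The point at 74% of that stretch is not the path's end: its energy stands 54.2 kcal/mol above the minimum at the product end of the path. The step carries a 5.2 kcal/mol reaction energy in electronic energy between the minima at the two ends of the path at B3LYP-D3(BJ)/def2-SVP in the gas phase.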